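For the reaction `C[C@@H:7]1[CH:6]=[C:5](OC(F)(F)F)[CH2:3][N:8]=[N:2]1>>C/[CH:7]=[CH:6]\[C:5](OC(F)(F)F)=[CH2:3].[N:8]#[N:2]`, which bonds change between the labelled atoms, and how high is the barrier?

In the reactant `C[C@@H:7]1[CH:6]=[C:5](OC(F)(F)F)[CH2:3][N:8]=[N:2]1`, a methyl group and one hydrogen sit on C7, a stereocentre bonded to N2. C3, bonded to N8, is a methylene carbon with two hydrogens and no further group. The trifluoromethoxy group sits on C5, the neighbour of C3, through its oxygen atom. C6, which stands between C5 and C7, bears one hydrogen. The six ring atoms are C7, C6, C5, C3, N8 and N2, and the two double bonds of the ring are N8-N2 and C6-C5.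

As drawn, from left to right, this step is a retro-Diels-Alder loss of dinitrogen from a 3,6-dihydropyridazine to a diene.

Two bonds break: C7-N2 and C3-N8. These are the only two carbon-nitrogen bonds of the ring, so it opens on both sides of the nitrogen pair, and one molecule gives two. N8-N2 rises to a triple bond, and N8 and N2 end as `N#N`, with nothing else attached to either atom. No bond forms between atoms that were apart in the reactant: the other changes are changes of order along the chain of C7, C6, C5 and C3. C7-C6 rises to a double bond. C5-C3 rises to a double bond. C6-C5 drops to a single bond.

That chain is the diene `[CH2:3]=[C:5](/[CH:6]=[CH:7]\C)OC(F)(F)F`. C3 is now a methylene end, C5 keeps the oxygen of the trifluoromethoxy group, and C7 keeps its methyl group and its hydrogen as an alkene carbon, with the stereocentre gone. As drawn, the methyl group on C7 and the carbon C5 on C6 stand cis across the new double bond.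

Counted from the reactant at its lowest located minimum; in this class one molecule passes through the saddle point; all at B3LYP-D3(BJ)/def2-SVP, geometries and harmonic frequencies too, as an ideal gas at 298.15 K and 1 atm. Added here are the changes in zero-point energy and thermal enthalpy and the entropy term, which is minus the temperature times the change in entropy. 12.4 kcal/mol in electronic energy, 10.5 kcal/mol in free energy: a correction of -1.9 kcal/mol. The entropy term alone comes to -0.2 kcal/mol: a single molecule keeps its translation and nearly all its rotation on the way to the saddle point. Four in five of 337 counted reactions of the class show a correction from -2.3 kcal/mol to -1.3 kcal/mol, median -1.9 kcal/mol; here it lies inside that range. Among these reactions a correction of -1.9 kcal/mol brought the electronic barrier to the one in free energy, within a margin of 0.6 kcal/mol, in at least four cases in five. Here: 10.5 kcal/mol with the median correction, 10.5 kcal/mol by the calculation: 0.0 kcal/mol apart, inside the margin.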